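Question: the reactant `[H]/N=C(\N)[C:2](=[NH:7])[C:5](=N\[H])/[CH:3]=N/[H]` can give two three-membered-ring products; what do the two channels share, in what do they differ, and how high is each barrier?

The two channels share their reactant and their list of changing bonds. In the reactant, C5 is bonded to both C2 and C3, and N7 is doubly bonded to C2. In the product, C3 stands on C2, and N7 bridges C2 and C5, so a ring of three atoms, C2, N7 and C5, has closed. Setting the two pictures side by side, C2-C3 forms, C5-N7 forms, and C5-C3 breaks. C2-N7 drops to a single bond. The group at C3, a carbon bearing one hydrogen and its own imine nitrogen, has changed its place from C5 to C2. At the saddle point the four reacting atoms C2, C3, C5 and N7 form a ring of four atoms in both channels.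

The difference lies in the product alone. Channel 2 gives `[H]/N=C(\N)[C:2]1(/[CH:3]=N/[H])[NH:7]/[C:5]1=N\[H]`, and channel 1 gives `[H]/N=C(\N)[C:2]1(/[CH:3]=N/[H])[NH:7]/[C:5]1=N/[H]`. The two products differ only in the drawn geometry of the imine outside the ring at C5, that is, on which side of that double bond the hydrogen on nitrogen stands. Three questions are open. How far has each changing bond come at each saddle point? How high are the two barriers? Does the imine geometry separate the products in energy?

For the bonds, by bond order is meant the Wiberg bond order in the IAO basis, at B3LYP-D3(BJ)/def2-SVP on the data set's geometries. In channel 2, at the transition state of channel 2, C5-C3 is further along than C2-C3, and C2-C3 is further along than C5-N7 at the transition state of channel 2. For the migrating carbon's new bond the calculation gives this share: C2-C3 has made 47% of its change in bond order at the transition state of channel 2. In channel 1 the same two questions are asked: at the transition state of channel 1, C5-C3 is further along than C2-C3, and at the transition state of channel 1, C2-C3 is further along than C5-N7. On where the saddle points stand between the two sides, the transition state is central in both channels. What sets the two saddle points apart? In the calculation, the share of its change in bond order that C2-C3 has made at the transition state of channel 1, 53%, is larger than that at the transition state of channel 2, 47%. For the rest, the two channels are about the same in the mean share of their change in bond order that the three forming and breaking bonds have made, the share of its change in bond order that C5-N7 has made, the share of its change in bond order that C5-C3 has made and the synchronicity, all at the transition state.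

Now the energies, and their convention comes with them: barriers are counted from the reactant as the data set optimised it on its own; unless something else is named they are given in electronic energy, in the gas phase, at B3LYP-D3/TZVP. The energies are the RGD1 data set's own, at B3LYP-D3/TZVP; the set assigned each saddle point to its reaction with a trained classifier and reports no path followed from any of them at a DFT level; bond orders and charges are ours, at B3LYP-D3(BJ)/def2-SVP on the data set's geometries. For the two products the calculation finds that the reaction energy in electronic energy at B3LYP-D3/TZVP in the gas phase (between the molecules of the two sides, each as the data set optimised it on its own) on channel 1, 16.0 kcal/mol, and that on channel 2, 16.0 kcal/mol, are about the same. For the heights of the saddle points it finds that the barrier in electronic energy at B3LYP-D3/TZVP in the gas phase (above the reactant as the data set optimised it on its own) on channel 1, 74.5 kcal/mol, and that on channel 2, 75.0 kcal/mol, are about the same. As to the gap, the barrier in electronic energy at B3LYP-D3/TZVP in the gas phase (above the reactant as the data set optimised it on its own) of channel 2 and that of channel 1 lie 0.5 kcal/mol apart, which counts as about the same. The verdict of the calculation is that channel 1 and channel 2 lie too close to name a winner.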